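The question is how the step `c1ccc([N-:4][N+:2]#[CH:1])cc1.C[C:7]#[CH:8]>>C[c:7]1[cH:1][n:2][n:4](-c2ccccc2)[cH:8]1` runs along its path, where its transition state lies and how high its barrier is.

Answer. Start with the drawn structures. In `c1ccc([N-:4][N+:2]#[CH:1])cc1` the phenyl ring sits on N4, which bears the formal negative charge. N4 is joined to N2, which bears the formal positive charge, and N2 is joined by a triple bond to C1, which carries one hydrogen. So C1 and N4 are the two ends of a chain of three atoms, with N2 in the middle. In `C[C:7]#[CH:8]` a triple bond joins C7 and C8; C7 carries the methyl group and C8 carries one hydrogen. In `C[c:7]1[cH:1][n:2][n:4](-c2ccccc2)[cH:8]1` the phenyl ring sits on N4 and the methyl group on C7. The ring of the product has five atoms. Reading round it gives C1, N2, N4, C8 and C7, and C7 is joined back to C1. Two bonds must form, then: C1-C7 and N4-C8. C1-C7 joins the carbon bearing the hydrogen to the carbon bearing the methyl group, and N4-C8 joins the nitrogen bearing the phenyl ring to the terminal carbon of the alkyne. C1-N2 and C7-C8 are triple bonds in the reactants as drawn and ring bonds in the product.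

As drawn, from left to right, this step is a 1,3-dipolar cycloaddition of a nitrile imine to an alkyne.

The path has a single stage. Two conventions apply to the path. Unless something else is named, an energy here is an electronic energy at B3LYP-D3(BJ)/def2-SVP in the gas phase and a barrier is counted from the complex of the two partners. The charges are IAO charges and the bond orders are of Wiberg's kind, in the IAO basis.

Where does the transition state lie? The transition state comes at 20% of the stretch of the path in which the bonds change. The atoms to watch are C1, C7, N4 and C8. 20% of the way along the stretch of the path in which the bonds change, the electronic energy at B3LYP-D3(BJ)/def2-SVP in the gas phase lies 11.9 kcal/mol above the complex of the two partners; C1-C7 measures 2.29 Å (bond order 0.24), N4-C8 measures 2.46 Å (0.18).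

How far have the two forming bonds come at the transition state? Early or late is judged here by the bond orders: on average the two forming bonds have come 16% of their way at the transition state (early under 40%, late over 60%), which makes it early; the place on the way, in per cent of the stretch, is a second measure.

How high is the barrier? The calculation gives an 11.9 kcal/mol barrier above the complex of the two partners, in electronic energy at B3LYP-D3(BJ)/def2-SVP in the gas phase. Beside it stands a 14.1 kcal/mol barrier above the complex of the two partners, in electronic energy at ωB97M-V/def2-TZVP//B3LYP-D3(BJ)/def2-SVP in the gas phase.

Turn again to C1, C7, N4 and C8. 99% of the way along the stretch of the path in which the bonds change, the electronic energy at B3LYP-D3(BJ)/def2-SVP in the gas phase lies 79.8 kcal/mol below the complex of the two partners; C1-C7 measures 1.43 Å (bond order 1.24), N4-C8 measures 1.48 Å (1.14).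

The path goes on beyond the point at 99% of that stretch: the energy there is still 21.5 kcal/mol above the minimum at the product end of the path. For the step as a whole, the calculation finds a -101.3 kcal/mol reaction energy between the minima at the two ends of the path, in electronic energy at B3LYP-D3(BJ)/def2-SVP in the gas phase.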